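The bonds to be made and broken, named by their atom labels, are read from this reaction: `CC/[N:5]=[C:4](\C)[N:1](C)[C:9](=O)c1ccoc1>>CC[N:5](/[C:4](C)=[N:1]/C)[C:9](=O)c1ccoc1`. The step drawn here, read from left to right, is a 1,3-shift of an acyl group between the two nitrogens of an amidine.

Which bonds appear and which vanish? C9-N5 forms. C9-N1 breaks. These are the two bonds that change partners as drawn, and both end at C9, the carbonyl carbon.

What happens inside the amidine? N1-C4 rises to a double bond. C4-N5 drops to a single bond. Each nitrogen is bonded to C4 on both sides of the arrow.

What sits at the reacting atoms in the reactant? C4 is the central carbon of the amidine and bears a methyl group besides its two nitrogens. N5 is the imine nitrogen: it has two bonded neighbours, C4 and the carbon of an ethyl group. N1 has three bonded neighbours: C4, a methyl group and C9. The drawn structures hold no N-H bond and no formal charge.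

What is the acyl group? C9 bears a double-bonded oxygen, and its third neighbour is a carbon of a furan ring. This ring has five atoms, four carbons and one oxygen. One ring carbon lies between the oxygen of the ring and the carbon that bears the carbonyl group.

What is new in the product? N5 now has three bonded neighbours: the ethyl carbon, C4 and C9. N1 is now the imine nitrogen, with its methyl group and a double bond to C4.

In this class one molecule passes through the saddle point; level, geometries and harmonic frequencies: B3LYP-D3(BJ)/def2-SVP, gas phase; both barriers count from the reactant at its lowest located minimum. Zero-point energy is what a molecule's vibrations keep at absolute zero; a barrier takes in its change from starting point to saddle point. This reaction's barrier: 29.3 kcal/mol in electronic energy, 27.7 kcal/mol with zero-point energy; the correction is -1.6 kcal/mol. Over 59 counted reactions of the class: a median of -1.7 kcal/mol, -2.0 kcal/mol to -1.4 kcal/mol for four in five. Taking 1.7 kcal/mol off the electronic barrier of each of these reactions gave the one with zero-point energy to within 0.3 kcal/mol in at least four cases in five: the margin to keep. Here: 27.6 kcal/mol with the median correction, 27.7 kcal/mol by the calculation: 0.1 kcal/mol apart, inside the margin.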